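`C[C:6]1=[CH:7][C:8](=O)[C:2]1(O)O`

Note to self, bonds to make and break on this one: C2-C8, C2-C6, C6-C7 and C8-C7, all in `C[C:6]1=[CH:7][C:8](=O)[C:2]1(O)O>>C[C:6]([CH:7]=[C:8]=O)=[C:2](O)O`. Steps of two public data sets, computed anew, with the same pattern of forming, breaking and order-changing bonds between the same elements make up its class.

Start with the reactant. It is a cyclobutenone, a four-membered ring of carbon only, with C2, C6, C7 and C8 as its ring atoms. Going round the ring: C2 is joined to C6, C6 to C7 by the ring's double bond, C7 to C8, and C8 back to C2. C8 is the carbonyl carbon and holds its oxygen by a double bond. C2 is the saturated ring carbon and carries two hydroxyl groups. C6 carries a methyl group. C7 carries one hydrogen.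

All four ring bonds are on my list, so every ring bond changes in this step. C2-C8, the bond between the hydroxyl-bearing carbon and the carbonyl carbon, breaks, and the ring opens there. That is the one bond lost outright. No new pair of atoms gets bonded: the other three changes sit on pairs that are already joined. C2-C6 rises to a double bond. C6-C7 drops to a single bond. C8-C7 rises to a double bond. The substituents stay on their carbons, and no hydrogen changes its atom.

The product is an open chain with two new features. One is a ketene unit: C8 now has double bonds to C7 and to its oxygen. The other is a carbon-carbon double bond at C2, which now bears its two hydroxyl groups at the end of the chain.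

Geometries from B3LYP-D3(BJ)/def2-SVP; on them electronic energies in the gas phase, barriers from the minimum at the reactant end of the path. 29.7 kcal/mol at B3LYP/def2-SVP, 29.4 kcal/mol at B3LYP-D3(BJ)/def2-SVP: this step's barrier moves by -0.3 kcal/mol between the two. The 40 steps of its class computed alike show -0.4 kcal/mol in the median for that change, eight of ten between -0.7 kcal/mol and -0.1 kcal/mol: this step lies inside that span. In eight of ten or more of these steps the class's median, added to the barrier at B3LYP/def2-SVP, gave the barrier at B3LYP-D3(BJ)/def2-SVP to within 0.3 kcal/mol: on a next step of the class computed alike allow for that much. On this step itself 29.7 kcal/mol with the median added gives 29.3 kcal/mol, 0.1 kcal/mol from the 29.4 kcal/mol at B3LYP-D3(BJ)/def2-SVP: within that allowance; without the median added the miss is 0.3 kcal/mol; this step is itself among the 40 steps counted.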